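In `C[Si](C)(C)O[CH2:5][CH2:8][Se@@:9](C)=[O:4]>>C[Se:9][OH:4].C[Si](C)(C)O[CH:5]=[CH2:8]`, Se9 bears a methyl group and a doubly bonded O4 besides C8, and C5 bears a trimethylsilyloxy group besides H5.

The step drawn here, read from left to right, is a selenoxide syn elimination.

What stands on each side? The left side is one molecule, `C[Se@@:9](=[O:4])[CH2:8][CH2:5]O[Si](C)(C)C`, in which C5 and C8 form a two-carbon link between the silyl ether oxygen and the selenium. The right side holds two molecules. One is `C[Se]O`, in which selenium carries a methyl group and a hydroxyl group. The other is `C=CO[Si](C)(C)C`, a vinyl ether with the trimethylsilyl group on its oxygen.

Which bonds are new, and which are gone? The new bond is H5-O4, and it makes up the hydroxyl group of the right side. Two bonds break, H5-C5 and C8-Se9, and they sit on neighbouring carbons. C5-C8 rises to a double bond.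

What else differs at the reacting atoms as drawn? The selenium-oxygen bond is double on the left and single on the right. Se9 is drawn on the left with a defined configuration, and the selenium on the right has no such mark.

Throughout this class one molecule becomes two; energies, geometries and harmonic frequencies alike come from B3LYP-D3(BJ)/def2-SVP, gas phase; both reaction energies are differences between the separate, relaxed molecules of the two sides, product side less reactant side; free energies are for ideal gases at 298.15 K, each species at 1 atm. A correction of -17.0 kcal/mol leads from this step's reaction energy of 2.8 kcal/mol in electronic energy to -14.2 kcal/mol in free energy. The entropy term alone comes to -15.0 kcal/mol: two molecules move and turn freely where one did, and what was vibration is now free motion; zero-point energy and thermal enthalpy make up the other -2.0 kcal/mol of the correction.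

Across all classes, over 8,144 computed steps in which one molecule becomes two (none larger than 24 non-hydrogen atoms), the median correction is -15.1 kcal/mol, four in five from -17.1 kcal/mol to -13.3 kcal/mol; so a step of no known class is estimated by its electronic reaction energy less 15.1 kcal/mol, with 2.0 kcal/mol as the margin. The margin is too narrow for some kinds of splitting, though, which take off about 18 kcal/mol.

Counting this class alone, 106 steps give a median correction of -15.1 kcal/mol, four in five between -16.4 kcal/mol and -14.1 kcal/mol; the step told here stands under that range. The reaction energy in free energy of a further step of this class is estimated by its electronic reaction energy less 15.1 kcal/mol, the margin being 1.3 kcal/mol, as far as that range reaches from the median; a margin here is on the correction alone, not on the reaction energy's own accuracy.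

Here the rule by the count of molecules yields -12.3 kcal/mol and the calculation -14.2 kcal/mol: a gap of 1.9 kcal/mol, inside that rule's margin of 2.0 kcal/mol. With the class known, 2.8 kcal/mol less 15.1 kcal/mol comes to -12.3 kcal/mol, which leaves 1.9 kcal/mol to the computed -14.2 kcal/mol, outside the class's margin of 1.3 kcal/mol; of the two rules neither lands nearer.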